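`C=C[C:8]#[N+:1][O-:9].CO/[CH:3]=[CH:7]/C=O`

Bonds to make: C8-C3 forms and O9-C7 forms, in the same step, and these are the two new bonds of the reaction. Nothing breaks as drawn. C3-C7 drops to a single bond, and C8-N1 goes from a triple bond to a double bond. The whole change, with labels on the reacting atoms: `C=C[C:8]#[N+:1][O-:9].CO/[CH:3]=[CH:7]/C=O>>C=C[C:8]1=[N:1][O:9][C@H:7](C=O)[C@H:3]1OC`.

The first molecule is `C=C[C:8]#[N+:1][O-:9]`, vinyl nitrile oxide. Reading along it: a vinyl group on C8, then C8 triple-bonded to N1, then O9 on N1. N1 carries the positive formal charge and O9 the negative one. The three-atom chain has C8 and O9 as its ends and N1 in the middle. The vinyl group is attached directly to C8, and its own carbon-carbon double bond is untouched in the drawn product.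

The second molecule is `CO/[CH:3]=[CH:7]/C=O`, an enal with a methoxy group on its beta carbon. Its carbon-carbon double bond joins C3 and C7. C3 carries the methoxy group, bonded through oxygen, and one hydrogen. C7 carries the formyl group and one hydrogen. The methoxy and formyl groups stand trans across the double bond as drawn.

So the pairing is this: C8 meets the methoxy-bearing carbon C3, and O9 meets the formyl-bearing carbon C7.

The product is `C=C[C:8]1=[N:1][O:9][C@H:7](C=O)[C@H:3]1OC`, an isoxazoline, which holds a five-membered ring. Going round it: C8, N1, O9, C7, C3, and back to C8. The formal charges on N1 and O9 are gone. The vinyl group stays on C8, now a ring carbon double-bonded to N1. The formyl group ends up on C7, next to the ring oxygen O9. The methoxy group ends up on C3, between C8 and C7. C3 and C7 are both stereocentres in the drawn product.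

40 reactions that we have computed ourselves make up a card of this reaction's class: each, as drawn, a 1,3-dipolar cycloaddition of a nitrile oxide to an alkene, each with a path that joins its two ends; all of them pair a nitrile oxide with an (E)-1,2-disubstituted alkene, come from parent structures in which the group on the nitrile oxide's carbon and the (E) group on the beta carbon of the enal are varied, and have 9 to 11 non-hydrogen atoms in all. A barrier counts from the separated molecules; all energies are electronic, at ωB97M-V/def2-TZVP//B3LYP-D3(BJ)/def2-SVP in the gas phase. Eight of ten barriers of the card lie between 8.7 kcal/mol and 16.8 kcal/mol; the median is 11.9 kcal/mol. As an estimate for a member left out, the median of the others has a mean absolute error of 2.6 kcal/mol; for 45% of the members it lies within two kcal/mol. This reaction's own estimate, made without it, is 11.8 kcal/mol. Computed for this reaction itself, the barrier is 17.4 kcal/mol. That lies over the upper end of the span of the card's middle eight tenths. The estimate missed by 5.6 kcal/mol, too low; that is larger than the card's mean error of 2.6 kcal/mol. At the saddle point, for C8-C3 eight of ten of the card's reactions have 2.07 Å to 2.26 Å, the card estimates 2.17 Å, and the calculation gives 2.04 Å; for O9-C7 eight of ten of the card's reactions have 2.21 Å to 2.47 Å, the card estimates 2.35 Å, and the calculation gives 2.33 Å. Judged by how far the bond changes have come, the transition state is early.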